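At the reactant end of the path, before any bond has started to change, the sulfide and the peracid are still two separate, intact molecules: `CC(C)CC[S:1]C.C[C:6](=[O:3])[O:4][OH:5]>>CC(C)CC[S@@:1](C)=[O:5].C[C:6]([OH:3])=[O:4]`. The sulfide `C[S:1]CCC(C)C` has a sulfur atom, S1, joined to two carbon groups. One of them is a methyl group. The other is a five-carbon chain: two methylene groups in a row, then a carbon that bears two methyl groups, so the carbon next to S1 is a methylene carbon and the branch stands further out along the chain. The partner `C[C:6](=[O:3])[O:4][OH:5]` is peracetic acid. Its C6 bears a methyl group, a doubly bonded oxygen, O3, and a singly bonded oxygen, O4. O4 is joined to O5, and O5 bears the hydrogen H5.

The step drawn here, read from left to right, is an oxidation of a sulfide or thiophene at sulfur by a peracid.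

Reading across the arrow, the labels mark out what must change. S1-O5 forms, and this places on sulfur the oxygen that bore the hydrogen. O5-O4 breaks, so the oxygen-oxygen link of the peracid is lost. O5-H5 breaks as well. H5-O3 forms, which puts the hydrogen on the oxygen that was doubly bonded to C6. Around C6, the two carbon-oxygen bonds exchange their roles: O4-C6 rises to a double bond, and C6-O3 drops to a single bond. Two bonds thus form, two break, and two change their order, and all six changes belong to the same step. No bond of the methyl group on S1, of the chain, or of the methyl group on C6 changes in this step. The structures fix these changes at the two ends of the path; how far each has gone between those ends is a separate question, and the drawings are silent on it. On the product side, S1 bears the methyl group, the chain and O5, and it is drawn as a stereocentre of defined configuration, `CC(C)CC[S@@:1](C)=[O:5]`. The other product is acetic acid, `C[C:6](=[O:4])[OH:3]`, in which C6 keeps its methyl group, O3 bears the former H5, and O4 is doubly bonded to C6.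

Energies are electronic, at B3LYP-D3(BJ)/def2-SVP in the gas phase, counted from the complex of the two partners; how far a bond has come means the share made of its change in Wiberg bond order between the path's two ends. The step has a barrier of 12.1 kcal/mol and a reaction energy of -44.2 kcal/mol. The saddle point in numbers: S1-O5 2.16 Å (bond order 0.44), H5-O3 1.68 Å (bond order 0.13), O5-H5 1.00 Å (bond order 0.73) and O5-O4 1.83 Å (bond order 0.50). 26%: so far, on the mean, the four forming and breaking bonds have come at the saddle point; over 74 steps of the class, computed alike, the median is 26%, and the middle eight tenths run from 22% to 32%: this step lies inside that span. Up to a reaction energy of -41.7 kcal/mol, their median, these steps make up the more downhill half, with saddle points at a median of 24%; the other half at 28%: in this class the bonds have come less far at the saddle points of the more downhill steps; this step is of the more downhill half. Taken class by class, 116 classes computed alike: the classes' saddle points lie at a median of 27% in the third with the most downhill median reaction energies (-107.7 kcal/mol to -31.9 kcal/mol), 40% in the middle third, 51% in the third at the uphill end (-6.0 kcal/mol to +37.8 kcal/mol); this step's class, at -41.7 kcal/mol, belongs to the first third; for related steps textbooks know this direction, the more downhill the earlier the saddle point, as the Hammond postulate. Within 6 points of the median of this step's class: there lie eight of ten or more of its steps, and so much a next step of the class has to allow for; less far the more downhill that next step is. A basis as small as def2-SVP describes oxidised sulfur poorly. This step's reaction energy is better taken from ωB97M-V/def2-TZVP, which on the same geometries gives -53.8 kcal/mol. At ωB97M-V/def2-TZVP the median reaction energy for this step's class would be about -52 kcal/mol in place of -41.7 kcal/mol.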